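The question is what "the barrier" of the step `[CH:8]#[N+:9][CH2-:4].FC(F)(F)c1ccc([C:5]#[CH:1])cc1>>FC(F)(F)c1ccc([C:5]2=[CH:1][CH:8]=[N:9][CH2:4]2)cc1` amounts to, when one saddle point can be quoted as several correct numbers.

Two bonds have to be made, C8-C1 and C4-C5, and no bond is drawn as breaking outright. C1-C5 is drawn triple in the alkyne and double in the product, and the ylide's C8-N9 likewise goes from triple to double. The terminal carbon C1 joins C8 of the ylide, and C5, which bears the aryl ring with its trifluoromethyl group, joins the methylene end C4. The product carries a five-membered ring with one nitrogen in it. The step drawn here, read from left to right, is a 1,3-dipolar cycloaddition of a nitrile ylide to an alkyne.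

Two molecules become one, and three things are open. How high does the saddle point stand above them? How far does that figure move from one kind of energy to the next? And how far does it move from one level of theory to the next?

What follows is electronic energy at ωB97M-V/def2-TZVP on geometries from B3LYP-D3(BJ)/def2-SVP in the gas phase, with each barrier counted from the separated molecules, wherever nothing else is named. The starting figure is the bare electronic energy: the step has a barrier that comes to 7.8 kcal/mol in electronic energy above the separated molecules at ωB97M-V/def2-TZVP//B3LYP-D3(BJ)/def2-SVP in the gas phase.

Zero-point energy is the vibrational energy that a molecule retains even in its lowest quantum state. Once that term enters, the step shows a barrier that comes to 8.7 kcal/mol in electronic energy with zero-point energy above the separated molecules at ωB97M-V/def2-TZVP//B3LYP-D3(BJ)/def2-SVP in the gas phase. Counted on the level of the geometries alone, at B3LYP-D3(BJ)/def2-SVP in the gas phase, electronic energy with zero-point energy in place of electronic energy moves the barrier, counted from the separated molecules, by 0.9 kcal/mol: the two values count as about the same. Enthalpy is the next kind of energy, and with it the step shows a barrier that comes to 8.4 kcal/mol in enthalpy above the separated molecules at ωB97M-V/def2-TZVP//B3LYP-D3(BJ)/def2-SVP in the gas phase.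

Free energy comes next, and its plain harmonic form gives the step a barrier that comes to 19.7 kcal/mol in free energy (harmonic, 1 atm) above the separated molecules at ωB97M-V/def2-TZVP//B3LYP-D3(BJ)/def2-SVP in the gas phase. Counted on the level of the geometries alone, at B3LYP-D3(BJ)/def2-SVP in the gas phase, free energy (harmonic, 1 atm) in place of electronic energy raises the barrier, counted from the separated molecules, by 11.9 kcal/mol. With the low modes treated after Grimme, the step shows a barrier that comes to 20.7 kcal/mol in free energy (low modes after Grimme, 1 atm) above the separated molecules at ωB97M-V/def2-TZVP//B3LYP-D3(BJ)/def2-SVP in the gas phase.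

The standard state is the last thing to change. The harmonic treatment then gives a barrier that comes to 17.8 kcal/mol in free energy (harmonic, 1 M) above the separated molecules at ωB97M-V/def2-TZVP//B3LYP-D3(BJ)/def2-SVP in the gas phase. The treatment after Grimme then gives a barrier that comes to 18.8 kcal/mol in free energy (low modes after Grimme, 1 M) above the separated molecules at ωB97M-V/def2-TZVP//B3LYP-D3(BJ)/def2-SVP in the gas phase.

Now the geometries stay as they are, while the level changes. On the geometries optimised at B3LYP-D3(BJ)/def2-SVP, the saddle point's and those of the minima on both sides, the barrier in electronic energy above the separated molecules in the gas phase comes to 4.7 kcal/mol at B3LYP-D3(BJ)/def2-SVP, 7.9 kcal/mol at M06-2X/def2-TZVP, 4.6 kcal/mol at PBE0-D3(BJ)/def2-TZVP, 7.0 kcal/mol at ωB97X-D/def2-SVP and 7.8 kcal/mol at ωB97M-V/def2-TZVP. Each level can also be set against the one that produced the geometries. Taking them in turn, with B3LYP-D3(BJ)/def2-SVP as the reference, M06-2X/def2-TZVP//B3LYP-D3(BJ)/def2-SVP gives a barrier, counted from the separated molecules, that is 3.2 kcal/mol higher, in electronic energy in the gas phase. Next in the row, with B3LYP-D3(BJ)/def2-SVP as the reference, PBE0-D3(BJ)/def2-TZVP//B3LYP-D3(BJ)/def2-SVP moves the barrier, counted from the separated molecules, by no more than 0.1 kcal/mol, in electronic energy in the gas phase: the two values count as about the same. For the remaining level of this comparison, with B3LYP-D3(BJ)/def2-SVP as the reference, ωB97X-D/def2-SVP//B3LYP-D3(BJ)/def2-SVP gives a barrier, counted from the separated molecules, that is 2.3 kcal/mol higher, in electronic energy in the gas phase.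

What remains is where the step leads. The ring closure comes with a -89.8 kcal/mol reaction energy in electronic energy between the minima at the two ends of the path at B3LYP-D3(BJ)/def2-SVP in the gas phase. The path ends with a -92.9 kcal/mol reaction energy in electronic energy between the minima at the two ends of the path at ωB97M-V/def2-TZVP//B3LYP-D3(BJ)/def2-SVP in the gas phase.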